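Which groups sit on the reacting atoms of `[CH:9]#[N+:7][NH-:8].COC[C:3](C)=[CH2:6]>>COC[C@@:3]1(C)[CH:9]=[N:7][NH:8][CH2:6]1`? C3 carries a methyl group and a methoxymethyl group, and its double-bond partner C6 is a methylene end. C9 bears one hydrogen and is triply bonded to N7, and N8 bears one hydrogen.

As drawn, from left to right, this step is a 1,3-dipolar cycloaddition of a nitrile imine to an alkene.

What are the two sides? On the left stand two separate molecules: `[CH:9]#[N+:7][NH-:8]`, with a formal positive charge on N7 and a formal negative charge on N8, and the open-chain ether `[CH2:6]=[C:3](C)COC`. On the right stands one molecule, `COC[C@@:3]1(C)[CH:9]=[N:7][NH:8][CH2:6]1`, with a ring of five atoms that runs C3, C9, N7, N8, C6, and with neither formal charge.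

Which bonds change as drawn? C9-C3 and N8-C6 form. C9-N7 drops to a double bond, and C3-C6 drops to a single bond.

What does C3 carry on the right? Its four neighbours are all carbons: the methyl carbon, the methoxymethyl carbon, C9 and C6. It is a stereocentre, drawn with one configuration.

Electronic energies in the gas phase are used throughout; reaction energies are differences between the separate, relaxed molecules of the two sides; one set of geometries, optimised at B3LYP-D3(BJ)/def2-SVP, serves both levels.

This step's reaction energy reads -62.6 kcal/mol at B3LYP-D3(BJ)/def2-SVP and -56.0 kcal/mol at B3LYP-D3(BJ)/def2-TZVP; that is a shift of +6.6 kcal/mol.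

Among the 323 steps counted for this class, the median shift is +6.8 kcal/mol and eight of ten fall between +5.8 kcal/mol and +9.1 kcal/mol; this step is among those counted and lies inside that span.

For a further step of this class, its reaction energy at B3LYP-D3(BJ)/def2-SVP plus 6.8 kcal/mol stands for the one at B3LYP-D3(BJ)/def2-TZVP, give or take 2.3 kcal/mol, that span's farthest reach from its median; the margin is on the shift between the two levels alone, not on how accurate either level is.

On this step: -62.6 kcal/mol plus 6.8 kcal/mol gives -55.8 kcal/mol; the calculation at B3LYP-D3(BJ)/def2-TZVP has -56.0 kcal/mol; 0.2 kcal/mol apart, inside the margin. With the geometries unchanged, a better level, ωB97M-V/def2-TZVP, gives this step a reaction energy of -67.6 kcal/mol.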